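Exam question: given `C/[CH:4]=[C:9](\N)[NH:8][CH:5](C)C>>C[CH2:4]/[C:9](N)=[NH+:8]\[C-:5](C)C`, by what path does H5 pass from C5 to C4, and how high is the barrier?

C5 carries H5, two methyl groups and N8. N8 carries one hydrogen of its own and links C5 to C9. C9 carries an amino group and stands in a double bond to C4. C4 carries one methyl group and one hydrogen. In the product as drawn, C4 holds the former H5 and its first hydrogen beside the methyl group. C5 keeps its two methyl groups and N8, and it bears a formal negative charge, while N8 bears a formal positive charge. H5 is the one atom that changes its partner. The methyl groups and the amino group stay where they are, N8 keeps its own hydrogen, and the heavy-atom skeleton stays whole as drawn. C5-H5 breaks, C4-H5 forms, C9-C4 drops to a single bond, and N8-C9 rises to a double bond.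

From these structures the forecaster reasoned that the step would be a proton transfer from a saturated carbon to C4. It reasoned that the lone pair on N8 would push electron density through the double bond onto C4. The forecaster argued that the leaving end would be the hard part. It pictured a bare carbanion at C5 beside a cationic nitrogen. It mistakenly held that this charge would have nothing to delocalize it, though the drawn product is an azomethine ylide, in which conjugation spreads the charge from C5 onto C9. The forecaster concluded that the step would be strongly endothermic. It expected a late transition state close to the product in energy and geometry. The forecaster expected the cleavage of C5-H5 to come first and C4-H5 to complete only afterwards. It inferred that no intermediate would lie on the way and that the path would run in a single stage over one saddle. For the height, the forecaster reasoned that the barrier should stand above the energy of the step by an extra cost for the bent transfer of H5.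

Four questions now lead along the path: how many stages it has, where the saddle stands, how high it is, and how the two bonds to H5 change relative to each other. What follows is electronic energy at B3LYP-D3(BJ)/def2-SVP in the gas phase wherever nothing else is named, with each barrier counted from the minimum at the reactant end of the path. The bond orders are of Wiberg's kind, in the IAO basis.

How many stages are there? The blind forecast that the path would run in one stage holds: the path has a single stage.

Where does the saddle stand? The transition state lies at 30% of the stretch of the path in which the bonds change. The blind forecast that the transition state would be late holds: judged by how far the bond changes have come, the transition state is late.

The next thing to look at is how H5 stands between its two carbons. At 30% of the stretch of the path in which the bonds change the electronic energy at B3LYP-D3(BJ)/def2-SVP in the gas phase is 49.0 kcal/mol above the minimum at the reactant end of the path, with C4-H5 at 1.32 Å (bond order 0.58), C5-H5 at 1.65 Å (0.33).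

How high is the step? The calculation gives a barrier in electronic energy above the minimum at the reactant end of the path at B3LYP-D3(BJ)/def2-SVP in the gas phase that comes to 49.0 kcal/mol, and beside it stands a barrier in electronic energy above the minimum at the reactant end of the path at ωB97M-V/def2-TZVP//B3LYP-D3(BJ)/def2-SVP in the gas phase that comes to 54.6 kcal/mol. For the height of the saddle, the blind forecast of 68.0 kcal/mol for the barrier in electronic energy above the minimum at the reactant end of the path at B3LYP-D3(BJ)/def2-SVP in the gas phase lies 19.0 kcal/mol over the calculated value.

Do the two bonds to H5 change together or one after the other? The blind forecast that C5-H5 would change before C4-H5 along the path does not hold: along the path C5-H5 and C4-H5 change together. C5-H5 is half changed at 26% of the stretch of the path in which the bonds change, and C4-H5 is half changed at 27% of that stretch.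

The last thing to look at is where H5 stands at the close of the stretch. At 100% of the stretch of the path in which the bonds change the electronic energy at B3LYP-D3(BJ)/def2-SVP in the gas phase is 41.8 kcal/mol above the minimum at the reactant end of the path, with C4-H5 at 1.12 Å (bond order 0.89), C5-H5 at 2.36 Å (0.05). The point at 100% of that stretch is not the path's end: its energy stands 4.0 kcal/mol above the minimum at the product end of the path. The step comes with a 37.8 kcal/mol reaction energy in electronic energy between the minima at the two ends of the path at B3LYP-D3(BJ)/def2-SVP in the gas phase. This step's reaction energy is better taken from ωB97M-V/def2-TZVP, which on the same geometries gives +45.0 kcal/mol.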